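Look at what sits on the reacting atoms. On one side stands `c1ccc([C:7]#[N+:6][S-:5])cc1`: a phenyl ring on C7, and C7 drawn with a triple bond to N6. N6 carries a formal positive charge and is joined to S5, which carries a formal negative charge and no other group. On the other side stands `C[C:1](c1ccco1)=[CH2:8]`: C1 bears a methyl group and a furan ring, attached through the ring carbon next to the oxygen, and C1 is double-bonded to C8. C8 carries two hydrogens and no other group. The step gives `C[C@:1]1(c2ccco2)[S:5][N:6]=[C:7](c2ccccc2)[CH2:8]1`. The step drawn here, read from left to right, is a 1,3-dipolar cycloaddition of a nitrile sulfide to an alkene.

The drawing says plainly what has to happen to the atoms. The chain C7, N6, S5 has a carbon end and a sulfur end, and the double bond has two ends as well, C8 and C1. As drawn, two bonds form: C7-C8 and S5-C1. C8-C1 drops to a single bond, and C7-N6, drawn triple on the left, is drawn double on the right. The product is a five-membered ring holding one sulfur, one nitrogen and three carbons. In it, C1 holds S5, C8, the methyl group and the furan ring, and C7 keeps its phenyl ring.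

The drawing leaves open how high the barrier is, where the transition state lies, and whether the two new bonds change together or one after the other. For the energies that come next, unless something else is named, barriers are counted from the complex of the two partners and given in electronic energy, in the gas phase, at B3LYP-D3(BJ)/def2-SVP. For the bonds, by bond order is meant the Wiberg bond order in the IAO basis.

Take the two pairs of atoms that must join, C7 with C8 and S5 with C1. In the calculation, the point at 2% of the stretch of the path in which the bonds change has an electronic energy at B3LYP-D3(BJ)/def2-SVP in the gas phase of 9.7 kcal/mol above the complex of the two partners, with 2.60 Å for C7-C8 (bond order 0.06), 3.20 Å for S5-C1 (0.04).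

How high is the barrier? The calculation gives a 13.5 kcal/mol barrier at B3LYP-D3(BJ)/def2-SVP in the gas phase, in electronic energy, above the complex of the two partners. Right beside it stands a 17.8 kcal/mol barrier at ωB97M-V/def2-TZVP//B3LYP-D3(BJ)/def2-SVP in the gas phase, in electronic energy, above the complex of the two partners.

Where does the transition state lie? In this calculation, 26% of the stretch of the path in which the bonds change lies before the transition state. The two forming bonds have made 24% of their change in bond order at the transition state, on average: by that measure (under 40% early, over 60% late) it is early; where it lies on the way, in per cent of the stretch, is another measure.

Do C7-C8 and S5-C1 change together or one after the other? Along the path C7-C8 changes before S5-C1. C7-C8 reaches half of its change at 36% of the stretch of the path in which the bonds change, and S5-C1 reaches half of its change at 57% of that stretch. Along the path the bonds change in one stage.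

Now back to the same two pairs, S5 with C1 and C7 with C8. On the computed path, the point at 97% of the stretch of the path in which the bonds change has an electronic energy at B3LYP-D3(BJ)/def2-SVP in the gas phase of 24.3 kcal/mol below the complex of the two partners, with 1.53 Å for C7-C8 (bond order 0.98), 2.13 Å for S5-C1 (0.78). At 97% of that stretch the path is not yet at its end: the energy there lies 6.7 kcal/mol above the minimum at the product end of the path. The step as drawn comes to a -31.0 kcal/mol reaction energy at B3LYP-D3(BJ)/def2-SVP in the gas phase, in electronic energy, between the minima at the two ends of the path. With the geometries unchanged, a better level, ωB97M-V/def2-TZVP, gives this step a reaction energy of -41.3 kcal/mol.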